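`Brc1ccc([C:7]2=[CH:2][C@H:3]([SiH3:4])[CH:9]=[CH:6]2)cc1`

A five-membered carbon ring carries a silyl group on C3, the one ring carbon with no double bond, and a para-bromophenyl group on C7, two ring atoms along from C3 by way of C2. The reaction as drawn is `Brc1ccc([C:7]2=[CH:2][C@H:3]([SiH3:4])[CH:9]=[CH:6]2)cc1>>Brc1ccc([C:7]2=[CH:6][C@@H:9]([SiH3:4])[CH:3]=[CH:2]2)cc1`. C3 bears the silyl group and one hydrogen, and its neighbours in the ring are C2 and C9. C2 bears a hydrogen and is double-bonded to C7, the aryl carbon. C9 also bears a hydrogen and is double-bonded to C6, and C6 is joined to C7 by a single bond. The ring is thus a cyclopentadiene with one saturated carbon, and that carbon is a stereocentre.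

Now read across the arrow. The silyl group has left C3 and stands on C9, its neighbour in the ring. Si4-C3 breaks and Si4-C9 forms. The ring keeps its five carbons, the aryl group stays on C7, and every ring hydrogen stays on its carbon. C3-C2 rises to a double bond and C6-C7 rises to a double bond, while C9-C6 drops to a single bond and C7-C2 drops to a single bond.

Look at where that leaves C9. Its ring neighbours are C3 and C6, and C6 is now the double-bond partner of the aryl carbon C7, just as C2 was for C3. Reactant and product therefore have one connectivity and opposite handedness at the silyl-bearing carbon: they are mirror images. This one shift turns one enantiomer into the other. How high is the pass for that shift?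

No structure was relaxed in a solvent: each number there rests on single points at the gas-phase geometries and is set against the gas phase; energies are electronic, at B3LYP-D3(BJ)/def2-SVP, the barrier counted from the minimum at the reactant end of the path; 0.5 kcal/mol or less counts as about the same. For the passage of the silyl group from C3 to C9, the calculation gives a barrier of 14.2 kcal/mol in the gas phase. For acetonitrile, the conductor-like model lowers the barrier by 0.3 kcal/mol; SMD lowers it by 0.2 kcal/mol: both count as about the same as in the gas phase. For toluene, the conductor-like model lowers the barrier by 0.1 kcal/mol; SMD leaves it unchanged to the tenth of a kcal/mol: both count as about the same as in the gas phase. Acetonitrile and toluene leave the barrier about where the other does, 0.2 kcal/mol apart, both in the conductor-like model. Charges are IAO charges. The labelled atoms are Si4 and the ring carbons C2, C3, C6, C7 and C9: at them Si4-C3 breaks, Si4-C9 forms, C3-C2 rises to a double bond, C6-C7 rises to a double bond, C9-C6 drops to a single bond and C7-C2 drops to a single bond. The labelled atoms bear about as much charge, whatever its sign, at the transition state as at the reactant end of the path. Take 100 steps computed alike whose labelled atoms bear about as much charge, signs aside, at the transition state: acetonitrile in the conductor-like model lowers the barrier in 48 of them, leaves it about the same in 35 and raises it in 17; this step is among the 35 with about the same barrier; in SMD acetonitrile leaves this step's barrier about the same.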